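Question: for the ring contraction `C=[c:3]1[o+][c:9](C)[c:6](=[CH2:1])[n:5]1[CH2-:7]>>C=[C:3]1O[C:9]1(C)[C:6](=[CH2:1])[N:5]=[CH2:7]`, how high is the barrier at the level of the geometry, and what do the other levels give on the same set of optimised structures?

Answer. The reactant `C=[c:3]1[o+][c:9](C)[c:6](=[CH2:1])[n:5]1[CH2-:7]` is a five-membered ring that holds one oxygen, drawn with a positive charge, and one nitrogen, N5. N5 carries an exocyclic methylene carbon, C7, drawn with a negative charge. C3 lies between the ring oxygen and N5 and bears an exocyclic methylene group. C9 is bonded to the ring oxygen, bears a methyl group and is joined to C6. C6 is the ring neighbour of N5 and carries the exocyclic methylene C1.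

In the product `[CH2:7]=[N:5][C:6](=[CH2:1])[C:9]1(C)O[C:3]1=C` the formal charges are gone and the ring has three members: C3, the oxygen and C9. To get there, C9-C3 forms across the old ring and C3-N5 breaks. N5 leaves the ring and stays attached to C6, and C7-N5 rises to a double bond, so the nitrogen ends as part of an imine unit with a methylene end. C9 keeps its methyl group and its link to C6, which now stands outside the small ring and still holds the methylene C1.

Two things are open. How high is the saddle point between these two minima? And by how much does the number differ from level to level when the structures are kept?

A convention comes before any energy: what follows is electronic energy at B3LYP-D3(BJ)/def2-SVP in the gas phase wherever nothing else is named, with each barrier counted from the minimum at the reactant end of the path. For the geometry's own level the calculation finds a barrier of 34.1 kcal/mol in electronic energy above the minimum at the reactant end of the path at B3LYP-D3(BJ)/def2-SVP in the gas phase. The products lie at a -15.1 kcal/mol reaction energy in electronic energy between the minima at the two ends of the path at B3LYP-D3(BJ)/def2-SVP in the gas phase.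

Next is the level of the same name without the dispersion term, which yields a barrier of 33.6 kcal/mol in electronic energy above the minimum at the reactant end of the path at B3LYP/def2-SVP//B3LYP-D3(BJ)/def2-SVP in the gas phase. Set against the geometry's level, in electronic energy in the gas phase, the change from B3LYP-D3(BJ)/def2-SVP to B3LYP/def2-SVP//B3LYP-D3(BJ)/def2-SVP moves the barrier, counted from the minimum at the reactant end of the path, by 0.5 kcal/mol, which counts as about the same. The accompanying result for the two minima is a -15.5 kcal/mol reaction energy in electronic energy between the minima at the two ends of the path at B3LYP/def2-SVP//B3LYP-D3(BJ)/def2-SVP in the gas phase.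

Then come the two levels with the triple-zeta basis set. One of them has a barrier of 28.2 kcal/mol in electronic energy above the minimum at the reactant end of the path at M06-2X/def2-TZVP//B3LYP-D3(BJ)/def2-SVP in the gas phase. Here in electronic energy in the gas phase, the change from B3LYP-D3(BJ)/def2-SVP to M06-2X/def2-TZVP//B3LYP-D3(BJ)/def2-SVP lowers the barrier, counted from the minimum at the reactant end of the path, by 6.0 kcal/mol. Between the end points it has a -25.2 kcal/mol reaction energy in electronic energy between the minima at the two ends of the path at M06-2X/def2-TZVP//B3LYP-D3(BJ)/def2-SVP in the gas phase.

The remaining level returns a barrier of 26.3 kcal/mol in electronic energy above the minimum at the reactant end of the path at ωB97M-V/def2-TZVP//B3LYP-D3(BJ)/def2-SVP in the gas phase. Its value for the whole step is a -29.1 kcal/mol reaction energy in electronic energy between the minima at the two ends of the path at ωB97M-V/def2-TZVP//B3LYP-D3(BJ)/def2-SVP in the gas phase. As for the shift, in electronic energy in the gas phase, the change from B3LYP-D3(BJ)/def2-SVP to ωB97M-V/def2-TZVP//B3LYP-D3(BJ)/def2-SVP lowers the barrier, counted from the minimum at the reactant end of the path, by 7.8 kcal/mol.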